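`C[C:5](=[O:3])[CH-:9][N+:1]#[C:8]C1OCCO1>>C[c:5]1[o:3][c:8](C2OCCO2)[n:1][cH:9]1`

`C[Si](C)(C)C[C:8]#[N+:1][CH-:9][C:5](C)=[O:3]>>C[Si](C)(C)C[c:8]1[o:3][c:5](C)[cH:9][n:1]1`

Taken from left to right as drawn, each of the two reactions is a ring closure of a C-acyl nitrile ylide to an oxazole.

The single change between the two structures is the group on C8: a 1,3-dioxolan-2-yl group in the 1,3-dioxolan-2-yl member, a (trimethylsilyl)methyl group in the (trimethylsilyl)methyl member. The left-hand side of each reaction is an open chain. In it, C5 carries a methyl group and the carbonyl oxygen O3 and is bonded to C9; C9 bears the formal negative charge and is bonded to N1; N1 bears the formal positive charge and is joined to C8 by a triple bond. The right-hand side is a five-membered ring with no formal charges. It has one bond that the left-hand side has not, C8-O3, which closes the ring O3, C8, N1, C9, C5, and no bond is gone. With the ring written in single and double bonds, C5-O3 drops to a single bond, C9-C5 rises to a double bond, and C8-N1 is a double bond where the left-hand side has a triple bond. On both sides the changed group stands directly on C8, an atom whose bonds change; on the right-hand side C8 is the ring carbon between O3 and N1. The 1,3-dioxolan-2-yl member binds C8 through the ring carbon between its two oxygens, the (trimethylsilyl)methyl member through a methylene carbon that carries the silicon.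

Lower means more negative or less positive, and a lower member is named only where the two differ by more than 1.0 kcal/mol; gas phase and electronic energy are common to the four reaction energies; the four numbers rest on the structures optimised at B3LYP-D3(BJ)/def2-SVP; either member's reaction energy is a difference between the reactant and the product, each at its lowest located minimum: right-hand side less left-hand side. The 1,3-dioxolan-2-yl member has a reaction energy of -38.9 kcal/mol at B3LYP-D3(BJ)/def2-SVP, the (trimethylsilyl)methyl member one of -34.0 kcal/mol; the difference comes to 4.9 kcal/mol, and the lower value belongs to the 1,3-dioxolan-2-yl member. Taken at ωB97M-V/def2-TZVP, the reaction energy is -47.0 kcal/mol in the 1,3-dioxolan-2-yl member's case and -42.2 kcal/mol in the (trimethylsilyl)methyl member's; the difference comes to 4.8 kcal/mol, and the lower value belongs to the 1,3-dioxolan-2-yl member. The difference, the (trimethylsilyl)methyl member's reaction energy less the 1,3-dioxolan-2-yl member's, is itself a reaction energy: that of a formal exchange, the (trimethylsilyl)methyl member's reaction run forwards and the 1,3-dioxolan-2-yl member's run backwards. The shifts from B3LYP-D3(BJ)/def2-SVP to ωB97M-V/def2-TZVP are -8.1 kcal/mol (the 1,3-dioxolan-2-yl member) and -8.2 kcal/mol (the (trimethylsilyl)methyl member); the difference between the two changes by 0.1 kcal/mol, from +4.9 kcal/mol to +4.8 kcal/mol. For this class the count runs over 40 pairs, which draw on 41 reactions: a pair's difference changes by a median of 0.5 kcal/mol, against 8.1 kcal/mol for a reaction energy alone, both as sizes; in eight pairs out of ten the change is 0.9 kcal/mol or less; a lower member can be named at B3LYP-D3(BJ)/def2-SVP in 29 pairs: at ωB97M-V/def2-TZVP the same member is lower in 27, the other in none, and the call is too close in 2; the pairs counted for the class include this pair. For a pair of the class that was not counted, no correction is applied: the difference at B3LYP-D3(BJ)/def2-SVP is taken over at ωB97M-V/def2-TZVP, and eight times out of ten that misses by 0.9 kcal/mol or less; the lower member stays the lower in 27 of 29 pairs that can be ranked; a difference changes by 0.5 kcal/mol in the median, a reaction energy on its own shifts by 8.1 kcal/mol: at least twice as much; the counts compare one setting with the other and give no verdict on either level. This pair: a change of 0.1 kcal/mol in the difference, within the 0.9 kcal/mol that covers eight pairs in ten; at B3LYP-D3(BJ)/def2-SVP as at ωB97M-V/def2-TZVP, the lower reaction energy belongs to the 1,3-dioxolan-2-yl member.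

How often such an estimate holds was counted on some computed cases of the class; for further cases it may hold less often.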